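`[c:1]1(ccccc1)[C:5](=[O:2])[NH:6][c:4]1c2nc(-c3ccc4c(cccc4)c3)[nH]c2ncn1` (case A) starts at a naphthalene group on the imidazole ring of a purine. The pyrimidine ring of that purine bears, at C4, the amide nitrogen N6, which also holds H6 and the carbonyl carbon C5; C5 carries O2 and leads on through C1 into a phenyl ring. `C1CCCC1C[C@@H](C(=O)N1[C@@H:9](C=CC1)[C:13](=[O:12])[NH:11][c:8]1[cH:10]cc(c[n+]1[O-:7])F)CN(O)C=O` (case B) starts at a formyl group on a nitrogen that also holds a hydroxyl group. A methylene links this nitrogen to a carbon bearing a cyclopentylmethyl group, and an acyl carbonyl leads from that carbon to the ring nitrogen of a dihydropyrrole. The neighbouring ring carbon C9 holds the carbonyl carbon C13 with O12, and C13 meets N11, which carries H11 and C8 of a fluorinated pyridine oxide. The step, each time, is a rotation about the carbon-nitrogen bond in an N-aryl amide. In both drawings the moving bond joins a carbonyl carbon to a nitrogen holding a hydrogen and an aromatic ring. The geometries and energies are those of OrbMol v2, a neural network potential. The surroundings of the bond differ: C5 is bonded to the aromatic carbon C1, whereas C13 is bonded to C9, a saturated ring carbon. On the nitrogen side, C4 lies in the pyrimidine ring beside the ring fusion, whereas C8 lies between C10 and the ring nitrogen that holds O7. The molecules differ in more than the groups next to the axis. The side of O2 of case A is held by H6 in the starting form and by C4 in the final form. In the starting form C5-N6 of case A is 1.40 Å, at the top of the barrier 1.45 Å, in the final form 1.39 Å. The group joined through C5-C1 of case A turns as well. Gas-phase electronic energy is meant, measured from the first minimum. The path crosses a saddle point 7.4 kcal/mol above the start for case A. A single starting conformer stands behind each barrier. End minus start of case A comes to 0.9 kcal/mol, and the two count as level. The potential imitates ωB97M-V with def2-TZVPD. The side of O12 of case B is held by C8 in the starting form and by H11 in the final form. In the starting form the torsion angle O12-C13-N11-C8 of case B is about 0°, at the top of the barrier -103°, in the final form about 180°. At the top of the barrier the torsion O12-C13-N11-H11 of case B comes to 50°; it is about 180° in the starting form and about 0° in the final form. In the starting form C13-N11 of case B is 1.37 Å, at the top of the barrier 1.45 Å, in the final form 1.37 Å. C13-C9 of case B stays at 1.53 Å throughout. C13-O12 of case B goes from 1.21 Å in the starting form to 1.20 Å at the top of the barrier and to 1.21 Å in the final form. In the starting form the total of the bond angles around N11 of case B is 360°, at the top of the barrier about 355°, in the final form 360°. N11-C8 of case B turns as well on the way. In the starting form the tilt about N11-C8, counted from flat, of case B is about 5°, at the top of the barrier about 15°, in the final form about 65°. The distance H11···O7 of case B is 2.0 Å in the starting form, 3.6 Å at the top of the barrier and 3.4 Å in the final form. The profile holds a barrier of 15.4 kcal/mol for case B and a barrier of 9.1 kcal/mol for the way back of case B. A single transition state was located per molecule, and others may exist. The second minimum of case B sits 6.3 kcal/mol above the first. The barrier of case B is 8.0 kcal/mol higher than that of case A.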